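Question: how high is the barrier for the ring closure `C[NH:5]C[N:4]=[O:6]>>C[N:5]1C[N:4]1[OH:6]`, and what does its transition state look like?

The forecaster thought of two events packed into one step. As drawn, the open chain `C[NH:5]C[N:4]=[O:6]` carries an amine nitrogen N5 with a methyl group and a hydrogen H5, linked through a methylene carbon to the nitroso nitrogen N4. In the product `C[N:5]1C[N:4]1[OH:6]` N5, the methylene carbon and N4 make up a ring of three atoms, and O6 carries the former H5. The N5-N4 bond forms, the O6-H5 bond forms, and the N5-H5 bond breaks. The reacting atoms N5, H5, O6 and N4 make up a ring of four atoms at the transition state.

The forecaster reasoned that each of the two events is costly on its own. A hydrogen shift across four atoms was expected to force H5 into a bent arrangement with poor overlap. The forecaster argued that closing a small ring with two nitrogen atoms adds a further cost. The loss of the nitroso pi bond was expected to add to it as well. The forecaster thought that the methyl group on N5 would help only slightly. The forecaster combined these costs and expected a barrier of matching height. The forecaster judged the product to lie above the open chain, so it expected a late transition state. At such a saddle point the bond from N5 to H5 should be clearly stretched. The new bond between the two nitrogen atoms should still be long next to the ring bond of the product.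

Now the geometry. The calculation gives N5-H5 at 1.02 Å at the reactant end of the path, and for the closed ring it gives N5-N4 at 1.44 Å at the product end of the path. Between these ends the calculation finds a saddle point with lengths of 1.63 Å for N5-N4 and 1.36 Å for O6-H5 and 1.23 Å for N5-H5 at the transition state.

How far has each bond come there? For what comes next, charges are IAO charges and bond orders are Wiberg bond orders in the IAO basis, at B3LYP-D3(BJ)/def2-SVP. By the calculation, N5-N4 has covered 79% of the way to its product bond order at the transition state, while N5-H5 has covered 43% of the way to its product bond order. For the third bond, O6-H5 has covered 42% of the way to its product bond order. By the same count, the three forming and breaking bonds have made 55% of their change in bond order on average. As for the course of the path, the path has a single stage.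

Now the energy: energies are given in electronic energy at M06-2X/def2-TZVP//B3LYP-D3(BJ)/def2-SVP in the gas phase, unless something else is named, and a barrier is counted from the minimum at the reactant end of the path. The calculation gives a barrier of 56.7 kcal/mol in electronic energy above the minimum at the reactant end of the path at M06-2X/def2-TZVP//B3LYP-D3(BJ)/def2-SVP in the gas phase.

The verdicts go item by item. On the height: the blind forecast of 47.0 kcal/mol for the barrier in electronic energy above the minimum at the reactant end of the path at M06-2X/def2-TZVP//B3LYP-D3(BJ)/def2-SVP in the gas phase came out 9.7 kcal/mol too low. On the place of the saddle point: the blind forecast that the transition state would be late does not hold: the saddle point is central. On the closing ring bond: the blind forecast of 1.85 Å for N5-N4 at the transition state came out 0.22 Å too long. On the bond to hydrogen: the forecast of 1.28 Å for N5-H5 came out 0.05 Å too long, which counts as a hit.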